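Let us put on the board what the forecaster could see, and what not. It had the two drawn structures, the list of bonds that change, and the question; of the calculation it had no number. The open compound is `N[C:9](=[O:2])[C:5](N)=[C:1](O)O`, the closed one `N[C:9]1=[C:5](N)[C:1](O)(O)[O:2]1`.

We read the drawings ourselves. C9 carries an amino group and the carbonyl oxygen O2. C5 carries the other amino group and is joined to C9 on one side and to C1 on the other. C1 bears two hydroxyl groups. In the closed structure O2 is tied to C1, so a four-membered ring stands there, made of C9, C5, C1 and O2. C1-O2 forms. C1-C5 drops to a single bond, C9-C5 rises to a double bond, and C9-O2 drops to a single bond. No bond breaks.

Now the reasoning from the structures alone. The forecaster reasoned that closing the open conjugated chain into a small ring would cost the delocalisation of the chain and the carbon-oxygen double bond. It thought that the hydroxyl groups and the amino group on the alkene would polarise it, so that the oxygen would meet a partly positive carbon and the cost would be softened somewhat. The forecaster judged that the amino group next to the carbonyl would do little for the barrier. From this it expected a climb in energy from the open form to the closed form, and a high barrier to go with it. The forecaster argued that such a climb should give a product-like saddle point, and that the new bond should already be rather short there.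

We turn to the calculation and start with the geometry. At the saddle point the reacting atoms form a ring of four atoms, and the path runs in one stage. The optimised structure has a C1-O2 distance of 1.98 Å at the transition state, and the closed ring ends with a C1-O2 distance of 1.55 Å at the product end of the path. On that length, the blind forecast of 1.95 Å for C1-O2 at the transition state is 0.03 Å shorter than the calculated value and counts as a hit.

How high is the saddle point? For the convention, barriers are counted from the minimum at the reactant end of the path; unless something else is named they are given in electronic energy, in the gas phase, at ωB97M-V/def2-TZVP//B3LYP-D3(BJ)/def2-SVP. The closure then has a barrier in electronic energy above the minimum at the reactant end of the path at ωB97M-V/def2-TZVP//B3LYP-D3(BJ)/def2-SVP in the gas phase that comes to 54.0 kcal/mol. The blind forecast of 38.0 kcal/mol for the barrier in electronic energy above the minimum at the reactant end of the path at ωB97M-V/def2-TZVP//B3LYP-D3(BJ)/def2-SVP in the gas phase lies 16.0 kcal/mol under the calculated value. The closed ring lies at a reaction energy of 47.1 kcal/mol in electronic energy between the minima at the two ends of the path at ωB97M-V/def2-TZVP//B3LYP-D3(BJ)/def2-SVP in the gas phase.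

How far have the bonds come at that point? One word on the bookkeeping: bond orders are Wiberg bond orders in the IAO basis and charges are IAO charges, at B3LYP-D3(BJ)/def2-SVP. We find C1-O2 with a bond order of 0.37 at the transition state, and C1-O2 stands at 48% of its change in bond order. Around the rest of the ring the calculation shows C1-C5 with a bond order of 0.99, C9-C5 with a bond order of 1.35 and C9-O2 with a bond order of 1.27. That brings us to where the saddle point stands along the path: the blind forecast that the transition state would be late does not hold: the transition state is central.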